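Let me work this through. I start from one structure, `C[Si](C)(C)O[C:4]1=[CH:2][CH2:9][O:5][S@@:1](=O)[CH2:6]1`, and two paths lead away from it, named exo and endo. Both end at the same two molecules, `C=CC(=C)O[Si](C)(C)C` and `O=S=O`. The change as drawn is `C[Si](C)(C)O[C:4]1=[CH:2][CH2:9][O:5][S@@:1](=O)[CH2:6]1>>C[Si](C)(C)O[C:4]([CH:2]=[CH2:9])=[CH2:6].O=[S:1]=[O:5]`. Both paths make and break the same set of bonds. What differs is the name of the path, exo or endo, and the transition state that goes with it.

I read the ring now. C4 carries the trimethylsilyloxy group and a double bond to C2. From C2 the ring runs on through C9, O5, S1 and C6, and it closes at C4. That is a ring of six atoms. S1 also carries a second oxygen, doubly bonded.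

Two bonds must break: C6-S1 and C9-O5. Each one ties a ring carbon to a ring heteroatom, and O5-S1 links the two heteroatoms. The rest is a shift of bond order. C6-C4 rises to a double bond. C2-C9 rises to a double bond. O5-S1 rises to a double bond. C4-C2 drops to a single bond. Once both bonds are gone, the ring is open and two molecules stand apart. One is a chain of four carbons, C6, C4, C2 and C9, still holding the trimethylsilyloxy group. The other is S1 with its two oxygens. On both paths the reacting atoms form a ring of six atoms at the transition state.

I want a measure for the changing bonds, and here the bond orders are of Wiberg's kind, in the IAO basis, at B3LYP-D3(BJ)/def2-SVP. My questions are now fixed. How long are the two breaking bonds at each transition state? How evenly do they move? Where on the path does each saddle point stand? How high is each barrier? I leave all of these open and take the paths in turn.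

I begin with the exo path. Its saddle point has lengths of 2.21 Å for C6-S1 and 1.99 Å for C9-O5 at the exo transition state. On average the two breaking bonds stand at 52% of their change in bond order. For the evenness of the two bonds, this structure has a synchronicity of 0.89 at the exo transition state.

Now the endo path, from the same reactant. Its saddle point has lengths of 2.14 Å for C6-S1 and 2.03 Å for C9-O5 at the endo transition state. On average the two breaking bonds stand at 54% of their change in bond order. The endo structure has a synchronicity of 0.84 at the endo transition state.

Where do these saddle points stand? The transition state is central in both paths.

Now I need the heights. What follows is electronic energy at ωB97M-V/def2-TZVP on geometries from B3LYP-D3(BJ)/def2-SVP in the gas phase wherever nothing else is named, with each barrier counted from the reactant at its lowest located minimum. With both paths in hand, going from the exo path to the endo path lowers the barrier in electronic energy above the reactant at its lowest located minimum at ωB97M-V/def2-TZVP//B3LYP-D3(BJ)/def2-SVP in the gas phase by 4.3 kcal/mol, from 22.7 kcal/mol to 18.4 kcal/mol. The endo path is favoured over the exo path, of the paths computed.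

Where do the two saddle points differ? I begin with the bond to sulfur. C6-S1 at the exo transition state, 2.21 Å, is longer than that bond at the endo transition state, 2.14 Å. Next I turn to the bond between carbon and oxygen. C9-O5 at the endo transition state, 2.03 Å, is longer than that bond at the exo transition state, 1.99 Å. Inside the endo structure, how do the two breaking bonds stand against each other? At the endo transition state, C6-S1 is less advanced than C9-O5. And the shared progress of the two bonds? The mean share of their change in bond order that the two breaking bonds have made at the exo transition state, 52%, and that at the endo transition state, 54%, are about the same.

The product side comes next. The reaction energy in electronic energy between the separate, relaxed molecules of the two sides at ωB97M-V/def2-TZVP//B3LYP-D3(BJ)/def2-SVP in the gas phase on the exo path, 9.1 kcal/mol, and that on the endo path, 8.6 kcal/mol, are about the same. One further pair of barriers remains. The barrier in electronic energy above the reactant at its lowest located minimum at B3LYP-D3(BJ)/def2-SVP in the gas phase on the exo path, 18.6 kcal/mol, is higher than that on the endo path, 14.4 kcal/mol.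

Does the C6-S1 distance at the transition state go along with the barrier here?

In this pair the lower barrier in electronic energy above the reactant at its lowest located minimum at ωB97M-V/def2-TZVP//B3LYP-D3(BJ)/def2-SVP in the gas phase goes with the shorter C6-S1 distance at the transition state.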